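A: Start with the two molecules as drawn, `C[NH:1][C:7](=[O:3])[CH:8]=[C:6](C)C` and `C[C:6](C)=[CH:8][C:7](=[O:3])[NH:1]N`. C7 is the carbonyl carbon, C6 bears two methyl groups and is double-bonded to C8, and N1 sits on C7. N1 also carries the one group that differs: methyl in one member, amino in the other.

B: The varied group stands directly on an atom that changes its bonds, then?

A: Yes. N1-C6 forms and N1-C7 breaks, and N1 ends up on a carbon with two methyl groups. The ketene `CNC(C)(C)C=C=O` is the product of the methyl member.

B: What would one expect from the structures alone?

A: The forecaster reasoned that the methyl group would reinforce the delocalisation of the N1 lone pair into the carbonyl and strengthen the N1-C7 bond. It argued that an adjacent nitrogen would pull electron density from N1 and weaken that delocalisation.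

B: And in the transition state?

A: The forecaster thought that the lone pair on the neighbouring nitrogen would repel the one on N1 and make N1 a more reactive nucleophile toward C6. It concluded that the amino member would have the lower barrier, and it guessed a value for the gap. The level is ωB97M-V/def2-TZVP//B3LYP-D3(BJ)/def2-SVP in the gas phase and the energies are given in electronic energy, unless something else is named; a barrier is counted from the minimum at the reactant end of the path. The blind forecast that the amino member would have the lower barrier holds: the barrier in electronic energy above the minimum at the reactant end of the path at ωB97M-V/def2-TZVP//B3LYP-D3(BJ)/def2-SVP in the gas phase for the methyl member, 56.4 kcal/mol, is higher than that for the amino member, 54.8 kcal/mol. On the size of the gap, the blind forecast of 2.5 kcal/mol for the gap by which the amino member would lie below the other, both barriers taken in electronic energy above the minimum at the reactant end of the path at ωB97M-V/def2-TZVP//B3LYP-D3(BJ)/def2-SVP in the gas phase, came out 0.9 kcal/mol too large, which counts as a hit.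

B: Stated from one member to the other?

A: The barrier in electronic energy above the minimum at the reactant end of the path at ωB97M-V/def2-TZVP//B3LYP-D3(BJ)/def2-SVP in the gas phase of the amino member lies 1.6 kcal/mol below that of the methyl member.

B: Now the transition states. Which bond do you ask about?

A: The bond that N1 makes to C6, on the atom carrying the group. Charges are IAO charges and bond orders are Wiberg bond orders in the IAO basis, at B3LYP-D3(BJ)/def2-SVP. N1-C6 at the transition state of the amino member, 1.96 Å, is shorter than that bond at the transition state of the methyl member, 2.00 Å.

B: And the bond that breaks, along with the carbons?

A: The two members are about the same in the N1-C7 distance, the charge on C6 and the charge on C7, all at the transition state. The methyl member shows 2.00 Å for N1-C6 and 1.54 Å for N1-C7 at the transition state of the methyl member. The amino member shows 1.96 Å for N1-C6 and 1.53 Å for N1-C7 at the transition state of the amino member.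

B: How far has each bond come?

A: N1-C6 is further along than N1-C7 at the transition state of the methyl member, and N1-C6 is further along than N1-C7 at the transition state of the amino member. Along the path, the transition state is early in both members.

B: What charge sits on N1, the atom that holds the varied group?

A: The charge on N1 at the transition state of the amino member, -0.18 e, is more positive than that at the transition state of the methyl member, -0.28 e.

B: Where does the step end?

A: The reaction energy in electronic energy between the minima at the two ends of the path at ωB97M-V/def2-TZVP//B3LYP-D3(BJ)/def2-SVP in the gas phase for the methyl member, 23.0 kcal/mol, and that for the amino member, 22.8 kcal/mol, are about the same.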